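In the alkyne `C[C:9]#[CH:4]`, the triple bond joins C9, which carries a methyl group, to the terminal carbon C4, which carries one hydrogen. In the sulfenic acid `FC(F)(F)c1cccc([S:2][OH:3])c1`, S2 has two neighbours: a six-membered benzene ring and O3, and O3 carries H3. On that ring, the trifluoromethyl group stands meta to S2, with one ring carbon between the two substituted positions. The product is drawn as `C/[CH:9]=[CH:4]/[S@:2](c1cccc(C(F)(F)F)c1)=[O:3]`. As drawn, from left to right, this step is a syn addition of a sulfenic acid to an alkyne over five centres, giving the vinyl sulfoxide.

The five centres are C9, C4, S2, O3 and H3. The acid's two ends are delivered to different alkyne carbons: S2 to the terminal C4 and H3 to the methyl-bearing C9. Accordingly, C4-S2 forms, C9-H3 forms and O3-H3 breaks. C9-C4 is drawn triple in the alkyne and double in the product. In the vinyl sulfoxide, C9 bears the methyl group and the former H3, while C4 bears its original hydrogen and S2. Across the new double bond, the methyl group and S2 are drawn trans, which places H3 and S2 cis. O3 now bears no hydrogen and is drawn doubly bonded to S2. S2 has the benzene ring, C4 and O3 as its three neighbours and is drawn as a stereocentre of defined configuration.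

Gas phase, electronic energies, barriers from the separated molecules; the geometries come from B3LYP-D3(BJ)/def2-SVP. This step's barrier is 11.7 kcal/mol at B3LYP-D3(BJ)/def2-SVP and 12.7 kcal/mol at B3LYP-D3(BJ)/def2-TZVP: it moves by +1.0 kcal/mol. In its class the 338 steps computed alike have a median move of +1.7 kcal/mol; eight of ten of those steps lie between +1.2 kcal/mol and +2.8 kcal/mol: this step lies under the lower end of that span. The barrier at B3LYP-D3(BJ)/def2-TZVP of a next step computed alike is estimated by its barrier at B3LYP-D3(BJ)/def2-SVP with the class's median added, give or take 1.1 kcal/mol: in eight of ten cases or more a counted step stayed within the allowance. With nothing added this step's barriers at B3LYP-D3(BJ)/def2-SVP and at B3LYP-D3(BJ)/def2-TZVP lie 1.0 kcal/mol apart; adding the median gives 13.4 kcal/mol and leaves 0.7 kcal/mol: within the allowance; the allowance is the longer of the span's two sides from the median, so a step beyond the end nearer the median can still lie within the allowance. The 338 steps counted include this step.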